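`N#Cc1ccc([C:6]2=[C:2](C(F)(F)F)[CH2:3][S:5](=O)(=O)[CH2:7]2)cc1`

A trifluoromethyl group sits on C2 and a 4-cyanophenyl group on C6 in `N#Cc1ccc([C:6]2=[C:2](C(F)(F)F)[CH2:3][S:5](=O)(=O)[CH2:7]2)cc1`, and these two carbons share the ring double bond. Next to them stand the methylene carbons C3 and C7, each bonded to the sulfonyl sulfur S5. The drawn ring has five atoms. The reaction in this case is `N#Cc1ccc([C:6]2=[C:2](C(F)(F)F)[CH2:3][S:5](=O)(=O)[CH2:7]2)cc1>>N#Cc1ccc([C:6]([C:2](C(F)(F)F)=[CH2:3])=[CH2:7])cc1.O=[S:5]=O`. C3-S5 breaks, C7-S5 breaks, and the sulfur leaves as sulfur dioxide. C3-C2 rises to a double bond, C6-C7 rises to a double bond, and C2-C6 drops to a single bond. The product is a diene with the trifluoromethyl group and the group from C6 on its two inner carbons, and with methylene ends at C3 and C7.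

What changes from member to member? Only the group on C6 varies, and it sits directly on a carbon of the ring double bond, next to C2 and C7. Four members attach a benzene ring to C6: the 4-cyanophenyl member, the 2-methoxyphenyl member `COc1ccccc1[C:6]1=[C:2](C(F)(F)F)[CH2:3][S:5](=O)(=O)[CH2:7]1`, the 4-methoxyphenyl member `COc1ccc([C:6]2=[C:2](C(F)(F)F)[CH2:3][S:5](=O)(=O)[CH2:7]2)cc1` and the 3-cyanophenyl member `N#Cc1cccc([C:6]2=[C:2](C(F)(F)F)[CH2:3][S:5](=O)(=O)[CH2:7]2)c1`. On these rings the cyano group stands para or meta to the bond to C6, the methoxy group para or ortho. The remaining two are the isopropyl member `CC(C)[C:6]1=[C:2](C(F)(F)F)[CH2:3][S:5](=O)(=O)[CH2:7]1`, whose C6 carries a carbon with two methyl groups, and the methoxycarbonyl member `COC(=O)[C:6]1=[C:2](C(F)(F)F)[CH2:3][S:5](=O)(=O)[CH2:7]1`, whose C6 carries the carbonyl carbon of an ester group.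

Which of these groups should ease the loss of sulfur dioxide? The forecaster reasoned that C3 and C7 would hold some electron density as sulfur dioxide departs and that this density would spread into the new diene through C2 and C6. A group on C6 able to accept electron density by conjugation should therefore lower the barrier. The forecaster judged that methoxycarbonyl would have the lowest barrier because the ester group would be the strongest such acceptor on C6. Among the aryl groups a cyano substituent should make the ring a better acceptor. The forecaster expected that 4-cyanophenyl would stand below 3-cyanophenyl because the para cyano group should conjugate directly with C6 while the meta one should act only inductively. The 4-methoxyphenyl member should come next, since a methoxy group would donate into the ring and weaken its acceptor ability. The forecaster argued that the ortho methoxy group would twist the ring out of conjugation and that 2-methoxyphenyl would stand just above its para isomer. The forecaster expected that isopropyl would have the highest barrier because it would offer no conjugation and would only press against the neighbouring trifluoromethyl group.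

How high are the barriers? The level is ωB97M-V/def2-TZVP//B3LYP-D3(BJ)/def2-SVP in the gas phase and the energies are given in electronic energy, unless something else is named; a barrier is counted from the reactant at its lowest located minimum. As to the sequence of the six, the blind forecast that the barriers would rise in the order the methoxycarbonyl member, the 4-cyanophenyl member, the 3-cyanophenyl member, the 4-methoxyphenyl member, the 2-methoxyphenyl member and the isopropyl member holds as far as the calculation tells them apart: in rising order of the barrier in electronic energy above the reactant at its lowest located minimum at ωB97M-V/def2-TZVP//B3LYP-D3(BJ)/def2-SVP in the gas phase: the methoxycarbonyl member, 33.2 kcal/mol, and the 3-cyanophenyl member, 33.7 kcal/mol, and the 4-cyanophenyl member, 33.7 kcal/mol, about the same; the 4-methoxyphenyl member, 35.3 kcal/mol, and the isopropyl member, 35.4 kcal/mol, and the 2-methoxyphenyl member, 35.6 kcal/mol, about the same. The spread comes to a range of 2.4 kcal/mol between the lowest and the highest value of the barrier in electronic energy above the reactant at its lowest located minimum at ωB97M-V/def2-TZVP//B3LYP-D3(BJ)/def2-SVP in the gas phase in the series.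

Where do the two breaking bonds stand at the transition state? For C3-S5, in rising order of the length of C3-S5 at the transition state: the methoxycarbonyl member, 2.40 Å, and the 2-methoxyphenyl member, 2.41 Å, and the 3-cyanophenyl member, 2.43 Å, and the 4-cyanophenyl member, 2.43 Å, and the isopropyl member, 2.43 Å, about the same; the 4-methoxyphenyl member, 2.47 Å. For C7-S5, in rising order of the length of C7-S5 at the transition state: the 4-methoxyphenyl member, 2.15 Å; the 3-cyanophenyl member, 2.20 Å, and the 4-cyanophenyl member, 2.20 Å, and the isopropyl member, 2.22 Å, about the same; the 2-methoxyphenyl member, 2.26 Å, and the methoxycarbonyl member, 2.27 Å, about the same. Does the C7-S5 distance go along with the barrier?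

Among the six members, in four of the six pairs that differ in both, the lower barrier in electronic energy above the reactant at its lowest located minimum at ωB97M-V/def2-TZVP//B3LYP-D3(BJ)/def2-SVP in the gas phase goes with the longer C7-S5 distance at the transition state, in the other two with the shorter: the two do not go one way together; in three further pairs the barrier differs though that distance does not.

Bond orders come next, and the bond orders are of Wiberg's kind, in the IAO basis, at B3LYP-D3(BJ)/def2-SVP. The transition state is central in all six members. Take the 4-methoxyphenyl member. C3-S5 has covered 63% of the way to its product bond order at the transition state of the 4-methoxyphenyl member, and C7-S5 has covered 44% of the way to its product bond order. C3-S5 is further along than C7-S5 at the transition state of the 4-methoxyphenyl member.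

What remains is the energy between the two sides of the reaction. For the rings with a cyano group, the calculation gives a reaction energy of 15.5 kcal/mol in electronic energy between the separate, relaxed molecules of the two sides at ωB97M-V/def2-TZVP//B3LYP-D3(BJ)/def2-SVP in the gas phase for the 4-cyanophenyl member and a reaction energy of 15.6 kcal/mol in electronic energy between the separate, relaxed molecules of the two sides at ωB97M-V/def2-TZVP//B3LYP-D3(BJ)/def2-SVP in the gas phase for the 3-cyanophenyl member. The rings with a methoxy group bring a reaction energy of 18.0 kcal/mol in electronic energy between the separate, relaxed molecules of the two sides at ωB97M-V/def2-TZVP//B3LYP-D3(BJ)/def2-SVP in the gas phase for the 2-methoxyphenyl member and a reaction energy of 17.3 kcal/mol in electronic energy between the separate, relaxed molecules of the two sides at ωB97M-V/def2-TZVP//B3LYP-D3(BJ)/def2-SVP in the gas phase for the 4-methoxyphenyl member. The isopropyl and the ester group bring a reaction energy of 18.8 kcal/mol in electronic energy between the separate, relaxed molecules of the two sides at ωB97M-V/def2-TZVP//B3LYP-D3(BJ)/def2-SVP in the gas phase for the isopropyl member and a reaction energy of 14.4 kcal/mol in electronic energy between the separate, relaxed molecules of the two sides at ωB97M-V/def2-TZVP//B3LYP-D3(BJ)/def2-SVP in the gas phase for the methoxycarbonyl member. Does the reaction energy go along with the barrier here?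

Among the six members, in every pair that differs in both, the lower barrier in electronic energy above the reactant at its lowest located minimum at ωB97M-V/def2-TZVP//B3LYP-D3(BJ)/def2-SVP in the gas phase goes with the lower reaction energy between the separate, relaxed molecules of the two sides.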